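All four paths share one molecule, `FC(F)[C:6]#[N+:5][S-:4]`, a chain of C6, N5 and S4 with a difluoromethyl group on C6. Its reaction partner is an aldehyde, drawn with labels as `CO[C@H](C)[CH:3]=[O:9]`: C3 carries a double bond to O9 and is bonded to a carbon bearing a methoxy group and a methyl group. In each path two new bonds form between these molecules. As drawn, C6-N5 goes from triple to double, and C3-O9 drops to a single bond. Every product holds a five-membered ring. The carbon bearing the methoxy group keeps its four bonds throughout.

Which end of the chain meets which end of the aldehyde? That question opens the fork. Path 3 runs as `FC(F)[C:6]#[N+:5][S-:4].CO[C@H](C)[CH:3]=[O:9]>>CO[C@H](C)[C@@H:3]1[S:4][N:5]=[C:6](C(F)F)[O:9]1`: C6-O9 forms and S4-C3 forms. In `CO[C@H](C)[C@H:3]1[O:9][C:6](C(F)F)=[N:5][S:4]1` the ring runs C3, S4, N5, C6, O9. Path 4 makes the same two bonds from the aldehyde with the opposite drawing at the carbon bearing the methoxy group, `CO[C@@H](C)C=O`, and ends at `CO[C@@H](C)[C@H]1OC(C(F)F)=NS1`. The two drawings of the aldehyde are mirror images, and either enantiomer can take any of the four paths; for a given enantiomer, paths that make the same bonds use opposite faces of the carbonyl group and give diastereomers.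

The second pairing swaps the ends of the chain. Path 2 runs as `FC(F)[C:6]#[N+:5][S-:4].CO[C@H](C)[CH:3]=[O:9]>>CO[C@H](C)[C@H:3]1[C:6](C(F)F)=[N:5][S:4][O:9]1`: C6-C3 forms and S4-O9 forms, giving `CO[C@H](C)[C@@H:3]1[O:9][S:4][N:5]=[C:6]1C(F)F`, whose ring runs C3, C6, N5, S4, O9. Path 1 makes this pair of bonds from `CO[C@@H](C)C=O` and ends at `CO[C@@H](C)[C@@H]1OSN=C1C(F)F`. For path 1 and for path 2 alike: this way round is one of two ways in which these two partners could add; calculation alone does not settle which way such partners take in an experiment.

What lengths do the new bonds have at each transition state? For the pairing that joins C6 to O9, the optimised structures show 2.00 Å for C6-O9 and 2.55 Å for S4-C3 at the transition state of path 3, and 1.99 Å for C6-O9 and 2.57 Å for S4-C3 at the transition state of path 4. For the pairing that joins C6 to C3, the geometries have 1.98 Å for C6-C3 and 2.47 Å for S4-O9 at the transition state of path 2, and 1.98 Å for C6-C3 and 2.49 Å for S4-O9 at the transition state of path 1.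

The charges are IAO charges and the bond orders are of Wiberg's kind, in the IAO basis, at B3LYP-D3(BJ)/def2-SVP. How far has each path come at its transition state? The transition state is early in all four paths.

How high is each barrier, counted from a common zero? The setting, unless another is named: electronic energy, ωB97M-V/def2-TZVP//B3LYP-D3(BJ)/def2-SVP, the gas phase; a barrier is measured from the separated molecules. The four paths then line up as follows: in rising order of the barrier in electronic energy above the separated molecules at ωB97M-V/def2-TZVP//B3LYP-D3(BJ)/def2-SVP in the gas phase: path 4, 1.0 kcal/mol, and path 3, 1.4 kcal/mol, about the same; path 2, 10.2 kcal/mol, and path 1, 10.6 kcal/mol, about the same.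

Can the two paths that share a pairing be told apart? For the pair that forms C6-O9, the barrier in electronic energy above the separated molecules at ωB97M-V/def2-TZVP//B3LYP-D3(BJ)/def2-SVP in the gas phase of path 4 and that of path 3 lie 0.4 kcal/mol apart, which counts as about the same. Path 4 and path 3 lie too close to name a winner. Across the fork, the barrier in electronic energy above the separated molecules at ωB97M-V/def2-TZVP//B3LYP-D3(BJ)/def2-SVP in the gas phase of path 4 lies 9.2 kcal/mol below that of path 2.

What differs in the charges at these transition states? The aldehyde atoms come first: path 3 has a charge of -0.44 e on O9 at the transition state of path 3 and a charge of 0.19 e on C3, and path 2 has a charge of -0.45 e on O9 at the transition state of path 2 and a charge of 0.16 e on C3.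

The chain atoms are the next place to look. At the carbon end, in rising order of the charge on C6 at the transition state: path 1, 0.05 e, and path 2, 0.05 e, about the same; path 3, 0.18 e, and path 4, 0.18 e, about the same. Does the charge on C6 go along with the barrier here?

Among the four paths, in every pair that differs in both, the lower barrier in electronic energy above the separated molecules at ωB97M-V/def2-TZVP//B3LYP-D3(BJ)/def2-SVP in the gas phase goes with the more positive charge on C6 at the transition state.

S4 stands at the other end of the chain from C6. For this atom, in rising order of the charge on S4 at the transition state: path 3, 0.04 e, and path 4, 0.05 e, about the same; path 1, 0.27 e, and path 2, 0.27 e, about the same. Does the charge on S4 go along with the barrier here?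

Among the four paths, in every pair that differs in both, the lower barrier in electronic energy above the separated molecules at ωB97M-V/def2-TZVP//B3LYP-D3(BJ)/def2-SVP in the gas phase goes with the less positive charge on S4 at the transition state.

Now the reaction energies. The four products line up like this: in rising order of the reaction energy in electronic energy between the separate, relaxed molecules of the two sides at ωB97M-V/def2-TZVP//B3LYP-D3(BJ)/def2-SVP in the gas phase: path 3, -49.1 kcal/mol, and path 4, -49.1 kcal/mol, about the same; path 2, -37.1 kcal/mol; path 1, -35.7 kcal/mol. Does the reaction energy go along with the barrier here?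

Among the four paths, in every pair that differs in both, the lower barrier in electronic energy above the separated molecules at ωB97M-V/def2-TZVP//B3LYP-D3(BJ)/def2-SVP in the gas phase goes with the lower reaction energy between the separate, relaxed molecules of the two sides.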